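Student: In this fragmentation, which atom of the hydrazine unit is most negative at the transition state of the three places along the path, the central nitrogen that holds the carbon chain or its terminal amino nitrogen?

Tutor: Here is the reaction as drawn: `[H]/[N:4]=[CH:2]/[CH:6](N)[N:5](N=C)[NH2:8]>>[H]/[N:8]=[N:5]/N=C.N/[CH:6]=[CH:2]\[NH2:4]`. The reactant is one chain: an imine end, an amino-bearing carbon, and a nitrogen that carries an amino group and a methylene-imine group. N4-H8 forms, while H8-N8 and C6-N5 break, and a triazadiene and a diaminoethene result. In the calculation, at the product end of the path the product molecules lie side by side in one complex.

Reactant end of the path, transition state, product end: in that order, the named atoms' IAO charges, at B3LYP-D3(BJ)/def2-SVP, in e: H8 0.22, 0.22, 0.25; N8 -0.43, -0.29, -0.32; N5 0.00, -0.12, 0.00; C6 0.06, -0.04, -0.12; C2 0.03, -0.05, -0.09; N4 -0.42, -0.52, -0.52.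

N5 is the central nitrogen of the hydrazine unit, bonded in the reactant to the amino-bearing carbon C6, and at the transition state N5 is more negative than at the reactant end of the path, by 0.12 e, and than at the product end, by 0.12 e. N8 is the terminal amino nitrogen next to N5, the one that holds H8 in the reactant, and on the way to the transition state N8 has become more positive by 0.14 e: the largest such shift among the named atoms.

Bond by bond, the Wiberg order (IAO basis, at B3LYP-D3(BJ)/def2-SVP) at the reactant end of the path, the transition state, the product end: N4-H8 0.00, 0.32, 0.87; H8-N8 0.92, 0.58, 0.05; C6-N5 0.90, 0.17, 0.00; N5-N8 1.02, 1.42, 1.88; C6-C2 0.97, 1.41, 1.77; N4-C2 1.97, 1.41, 1.12.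

C6-N5 is the bond that ties the two fragments into one chain, N4-H8 the bond that puts the hydrogen on the imine nitrogen, and among the bonds that form or break the one furthest along at the transition state is C6-N5, which breaks, at 82% of its change in bond order; the one least far along is N4-H8, which forms, at 37%.

The Wiberg orders of an atom's own changing bonds, summed at the reactant end of the path, then at the transition state, then at the product end: N5 (C6-N5 and N5-N8): 1.92, 1.59, 1.88, with its lowest value at the transition state; N8 (H8-N8 and N5-N8): 1.94, 2.00, 1.93, with less than 0.10 between the three.

Of every 100 named atoms, in the steps computed for this set as this one was, that have two or more changing bonds and are more negative at the transition state than at either end of the path, the sum of these bonds' orders is lowest at the transition state, by 0.10 or more against both ends, in 95, neither lowest nor highest by that much in 5, and highest in 0; N5 is one of the 95 with the lowest sum at the transition state.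

For the ring of six reacting atoms through which H8 passes from N8 to N4, the computed path has a barrier of 34.0 kcal/mol in electronic energy above the minimum at the reactant end of the path at ωB97M-V/def2-TZVP//B3LYP-D3(BJ)/def2-SVP in the gas phase.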